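In `C[C:3](Cl)=[C:6]=O` a methyl group and a chlorine atom sit on C3, and C3 is doubly bonded to the ketene carbon C6, which carries the oxygen of that molecule. The other reactant, `CC(Cl)=[C:4]=[O:9]`, is a second molecule of the same ketene: there the methyl group and the chlorine atom sit on the carbon next to C4, and C4 is doubly bonded to O9. With both sides written out, the step is `C[C:3](Cl)=[C:6]=O.CC(Cl)=[C:4]=[O:9]>>C/C(Cl)=[C:4]1/[C@@:3](C)(Cl)[C:6](=O)[O:9]1`. As drawn, from left to right, this step is a [2+2] cycloaddition of two ketenes to a 4-alkylidene beta-lactone (the diketene type).

The product side holds a single molecule with a four-membered ring. C3-C4 forms between the substituted carbon of one ketene and the central carbon of the other. C6-O9 forms between the central carbon of the one and the oxygen of the other. C3-C6 drops to a single bond, and C4-O9 drops to a single bond; neither of these two links is lost. In the product, C3 bears the methyl group, the chlorine atom, C4 and C6, and the drawing gives this centre a defined configuration. C4 is doubly bonded to the carbon that holds the second methyl group and chlorine atom, and the drawing gives that double bond a defined geometry. C6 bears O9 and a carbonyl oxygen.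

The comparison is of electronic energies in the gas phase; only the level of the energy changes: the geometries are those of B3LYP-D3(BJ)/def2-SVP; each reaction energy is taken between the separate, relaxed molecules of the two sides. This step's reaction energy reads -42.3 kcal/mol at B3LYP-D3(BJ)/def2-SVP and -35.4 kcal/mol at B3LYP-D3(BJ)/def2-TZVP; the shift is +6.9 kcal/mol. Over 134 counted steps of this class, the shift has a median of +6.4 kcal/mol, eight of ten from +5.9 kcal/mol to +7.2 kcal/mol; among those counted, this step lies inside that span. On a further step of the class, the class's rule gives its reaction energy at B3LYP-D3(BJ)/def2-TZVP as the one at B3LYP-D3(BJ)/def2-SVP plus 6.4 kcal/mol, usually to within 0.8 kcal/mol, as far as that span reaches from the median; what the margin covers is the shift's spread among the counted steps, not the error of either level. Applied to this step, the rule turns -42.3 kcal/mol into -35.9 kcal/mol (plus 6.4 kcal/mol), against -35.4 kcal/mol at B3LYP-D3(BJ)/def2-TZVP, a gap of 0.5 kcal/mol, inside the margin.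

How often such an estimate holds was counted on some computed cases of the class; for further cases it may hold less often.

With the geometries unchanged, a better level, ωB97M-V/def2-TZVP, gives this step a reaction energy of -42.7 kcal/mol.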